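I look at the groups around the reacting atoms in `CC(C)[C@@H:5]1[C:3](=O)[CH:2]=[C:7]1Cl>>CC(C)/[CH:5]=[C:7](\Cl)[CH:2]=[C:3]=O`. C5 holds the isopropyl group and one hydrogen. C7 holds the chlorine. C3 is the carbonyl carbon. C2 holds one hydrogen and stands between C3 and C7. The reactant has a four-membered ring. Its atoms are C2, C3, C5 and C7. I walk around it bond by bond: C2-C7, C7-C5, C3-C5, C3-C2. The drawn double bond is C2-C7. That much is fixed.

Now I compare the two sides. On the right side the ring is gone. C3-C5 breaks. I see no new partner for any atom, so one bond breaks and none forms. C2-C7 drops to a single bond. C7-C5 rises to a double bond. C3-C2 rises to a double bond. C3 keeps its oxygen, so it now carries two double bonds. The isopropyl group and the chlorine stay on their carbons. That is the whole bookkeeping.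

As drawn, from left to right, this step is an electrocyclic ring opening of a cyclobutenone to a vinylketene.

What would one expect from the structures alone? The forecaster reasoned that there would be no intermediate and no cause for a stepwise path. It concluded that bond cleavage and the pi reorganization would run together in a single stage. The forecaster argued that the release of the four-membered ring would be offset by a less comfortable ketene. It expected a step close to thermoneutral, and it judged that the transition state would be central. The forecaster thought that the isopropyl group would rotate outward and add no extra penalty to the barrier. The forecaster reasoned that the chlorine on C7 could lend some lone-pair stabilization to the transition state. It argued that the carbonyl would help delocalize the developing electron density. Both effects should lower the barrier.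

Now I walk the path from the reactant end. The level is B3LYP-D3(BJ)/def2-SVP in the gas phase and the energies are given in electronic energy, unless something else is named; a barrier is counted from the minimum at the reactant end of the path. The charges are IAO charges and the bond orders are of Wiberg's kind, in the IAO basis. The bond to watch is C3-C5, the one bond that breaks. At 3% of the stretch of the path in which the bonds change the electronic energy at B3LYP-D3(BJ)/def2-SVP in the gas phase is 9.9 kcal/mol above the minimum at the reactant end of the path, with C3-C5 at 1.66 Å (bond order 0.85).

Next I want the top of the climb. How high does it stand? The calculation gives a 23.3 kcal/mol barrier in electronic energy above the minimum at the reactant end of the path at B3LYP-D3(BJ)/def2-SVP in the gas phase. Next to it stands a 26.4 kcal/mol barrier in electronic energy above the minimum at the reactant end of the path at ωB97M-V/def2-TZVP//B3LYP-D3(BJ)/def2-SVP in the gas phase. The blind forecast of 27.0 kcal/mol for the barrier in electronic energy above the minimum at the reactant end of the path at B3LYP-D3(BJ)/def2-SVP in the gas phase lies 3.7 kcal/mol over the calculated value.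

Where on the path does that top sit? The transition state lies at 55% of the stretch of the path in which the bonds change. The blind forecast that the transition state would be central holds: judged by how far the bond changes have come, the transition state is central.

And the shape of the path? The forecast that the path would run in one stage holds: along the path the bonds change in one stage.

I go back to the molecule at the top. What has become of C3-C5 there? At 55% of the stretch of the path in which the bonds change the electronic energy at B3LYP-D3(BJ)/def2-SVP in the gas phase is 23.3 kcal/mol above the minimum at the reactant end of the path, with C3-C5 at 2.11 Å (bond order 0.42). The point at 55% of that stretch is not the path's end: its energy stands 24.2 kcal/mol above the minimum at the product end of the path. The step has a reaction energy in electronic energy between the minima at the two ends of the path at B3LYP-D3(BJ)/def2-SVP in the gas phase that comes to -0.9 kcal/mol.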